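`Br/[CH:7]=[CH:2]/[CH:5]=[CH2:3].N#CCOC(=O)[CH:9]=[CH2:4]`

C3-C9 and C7-C4 are the two bonds that have to be made in `Br/[CH:7]=[CH:2]/[CH:5]=[CH2:3].N#CCOC(=O)[CH:9]=[CH2:4]>>N#CCOC(=O)[C@@H:9]1[CH2:3][CH:5]=[CH:2][C@H:7](Br)[CH2:4]1`, and the drawing marks none that has to be broken outright. The step drawn here, read from left to right, is a Diels-Alder reaction. On the left stand two molecules. The first, `[CH2:3]=[CH:5]/[CH:2]=[CH:7]/Br`, is a bromobutadiene: its open chain runs from C7, which carries the bromine, through C2 and C5 to the methylene end C3, with double bonds at C2-C7 and C3-C5. The second, `[CH2:4]=[CH:9]C(=O)OCC#N`, is the cyanomethyl ester of acrylic acid: C9 carries the ester group and is double-bonded to the methylene end C4. On the right stands one molecule, `N#CCOC(=O)[C@@H:9]1[CH2:3][CH:5]=[CH:2][C@H:7](Br)[CH2:4]1`, a six-membered carbon ring with the atoms in the order C9, C3, C5, C2, C7, C4. In it, C2-C7, C3-C5 and C9-C4 each drop to a single bond, and C5-C2 rises to a double bond, the only one in the ring. C7 bears the bromine and one hydrogen, C9 bears the ester group and one hydrogen, and C3 and C4 are ring methylene groups. C7 and C9 are stereocentres, each drawn with a defined configuration. The comparison is of electronic energies in the gas phase; by reaction energy is meant the difference between the separate, relaxed molecules of the two sides; both levels are run on one set of geometries, from B3LYP-D3(BJ)/def2-SVP. This step's reaction energy is -47.5 kcal/mol at M06-2X/def2-TZVP and -49.3 kcal/mol at ωB97M-V/def2-TZVP; that is a shift of -1.8 kcal/mol. In this class, with 4,069 steps counted, the shift has a median of -2.7 kcal/mol, eight of ten from -4.1 kcal/mol to -1.8 kcal/mol; this step is among those counted and lies at the upper end of that span. As to a further step of the class, the estimate of the reaction energy at ωB97M-V/def2-TZVP is the value at M06-2X/def2-TZVP less 2.7 kcal/mol, allowing 1.4 kcal/mol, as far as that span reaches from the median; that margin is on the change of level alone. For this step the rule yields -47.5 kcal/mol less 2.7 kcal/mol, that is -50.2 kcal/mol; the value computed at ωB97M-V/def2-TZVP is -49.3 kcal/mol; the difference, 0.9 kcal/mol, is inside the margin.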